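Question: for the shift of the allyl group in `[CH2:11]=[CH:9][CH2:10][O:7][c:2]1[cH:6][cH:12][cH:3][c:13](C(=O)OC)[cH:1]1` from the ether oxygen to a neighbouring ring carbon, giving `C=CC[C@H]1C=CC(C(=O)OC)=CC1=O`, how high is the barrier, and what does the transition state look like?

The forecaster could see the two drawn structures, the list of bonds that change, the level of theory and the medium. It could see no energy, no length and no bond order from the calculation. What the drawings show is this. The ether oxygen O7 sits on ring carbon C2 and carries the allyl chain C10, C9, C11. The ester group sits on C13, which is joined to C2 through C1. In the labelled reaction `COC(=O)[c:13]1[cH:3][cH:12][cH:6][c:2]([O:7][CH2:10][CH:9]=[CH2:11])[cH:1]1>>COC(=O)[C:13]1=[CH:1][C:2](=[O:7])[C@@H:6]([CH2:11][CH:9]=[CH2:10])[CH:12]=[CH:3]1`, O7-C10 breaks and C6-C11 forms. C2-O7 rises to a double bond, and C10-C9 rises to a double bond, while C9-C11 drops to a single bond. The six atoms O7, C10, C9, C11, C6 and C2 form the ring of the transition state, a chair, and some of the bonds that change lie outside it, in the carbocycle.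

On the barrier, the forecaster reasoned that the carbocycle would have to give up its cyclic stabilisation on the way to the dienone. It expected this to make the product the less stable end and to push the barrier above that of a purely aliphatic case. The forecaster argued that the ester group, opposite C6 in the ring, should make C6 a somewhat poorer nucleophile and so hold back bond formation. It thought that this effect would stay small because the electrons should move in one cyclic sweep without much polarisation.

On the geometry, the forecaster pictured a somewhat dissociative arrangement. It expected the carbon-oxygen bond to be stretched already while the new carbon-carbon bond would still be long. The forecaster concluded that the transition state should be central, since the breaking bond would be some way along and the forming bond moderately so.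

Now the calculation, beginning with the geometry. The optimised saddle point has a single imaginary frequency of 378i cm-1, and the path runs in one stage. The forming bond comes out as C6-C11 at 2.19 Å at the transition state, on its way to C6-C11 at 1.57 Å at the product end of the path. On this distance, the blind forecast of 2.25 Å for C6-C11 at the transition state came out 0.06 Å too long, which counts as a hit. The breaking bond starts as O7-C10 at 1.42 Å at the reactant end of the path, and the saddle point has O7-C10 at 2.14 Å at the transition state. The forecast of 1.95 Å for O7-C10 came out 0.19 Å too short.

How far have the two bonds come in electronic terms? A word on definitions is needed here: by bond order is meant the Wiberg bond order in the IAO basis, by charge the IAO charge, at B3LYP-D3(BJ)/def2-SVP. The new carbon-carbon contact carries a bond order of 0.38 for C6-C11 at the transition state, and what remains of the ether link is a bond order of 0.29 for O7-C10. Expressed as progress, C6-C11 stands at 41% of its change in bond order, whereas O7-C10 stands at 70% of its change in bond order. In the calculation the two forming and breaking bonds have made 55% of their change in bond order on average, with a synchronicity of 0.73 at the transition state. Regarding the place of the saddle point along the path, the blind forecast that the transition state would be central holds: the transition state is central.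

The neighbouring bonds of the six-membered array are caught in between as well: the carbonyl in the making shows a bond order of 1.45 for C2-O7 at the transition state, and the allyl fragment shows a bond order of 1.52 for C10-C9 beside a bond order of 1.41 for C9-C11. The oxygen carries -0.33 e on O7 at the reactant end of the path and -0.44 e on O7 at the transition state.

Last comes the energy, and with it the convention: barriers are counted from the minimum at the reactant end of the path; unless something else is named they are given in free energy (low modes after Grimme, 1 atm), in the gas phase, at ωB97M-V/def2-TZVP//B3LYP-D3(BJ)/def2-SVP. The dienone end of the path is reached with a reaction energy of 11.4 kcal/mol in free energy (low modes after Grimme, 1 atm) between the minima at the two ends of the path at ωB97M-V/def2-TZVP//B3LYP-D3(BJ)/def2-SVP in the gas phase. The climb to the saddle point is computed as a barrier of 39.9 kcal/mol in free energy (low modes after Grimme, 1 atm) above the minimum at the reactant end of the path at ωB97M-V/def2-TZVP//B3LYP-D3(BJ)/def2-SVP in the gas phase. For this height, the blind forecast of 34.0 kcal/mol for the barrier in free energy (low modes after Grimme, 1 atm) above the minimum at the reactant end of the path at ωB97M-V/def2-TZVP//B3LYP-D3(BJ)/def2-SVP in the gas phase came out 5.9 kcal/mol too low.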